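`C[C@@H:1]1[CH2:9][C:7](CC#N)=[N:3]1>>C/[CH:1]=[N:3]\[C:7](CC#N)=[CH2:9]`

`C[Si](C)(C)C[C:7]1=[N:3][C@H:1](C)[CH2:9]1>>C[Si](C)(C)C[C:7](=[CH2:9])/[N:3]=[CH:1]\C`

The two reactions drawn here belong to one class: read from left to right, each is a four-electron ring opening of a 1-azetine.

Same in both, the cyanomethyl member and the (trimethylsilyl)methyl member: the reactant is a four-membered ring holding one nitrogen and one double bond. Going round the ring: C1 carries a methyl group and a hydrogen and is a stereocentre, N3 is joined to C1 by a single bond and to C7 by the double bond, C7 carries the side chain, and C9 is a ring methylene bonded to C1. Bond changes, same for both: C9-C1 breaks, and no new bond forms between atoms that were apart. N3-C1 rises to a double bond, C9-C7 rises to a double bond, and C7-N3 drops to a single bond. The one thing changed is the group on C7: a cyanomethyl group in the cyanomethyl member, a (trimethylsilyl)methyl group in the (trimethylsilyl)methyl member. Each is tied on through its own methylene carbon. C7 is an end of C9-C7 and of C7-N3, and it sits next to C9, an end of the bond that breaks. Products: open chains in which N3 links C1, a carbon with a methyl group and one hydrogen, to C7, which keeps its group and carries C9 as a terminal methylene.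

The kind of energy and the medium stay the same throughout: electronic energy, in the gas phase; for either member a barrier is the height above the reactant at its lowest located minimum; two barriers that lie 1.0 kcal/mol or less apart count as too close to call; each structure is the one optimised at B3LYP-D3(BJ)/def2-SVP, whatever the level of its energy.

At B3LYP/def2-SVP, the cyanomethyl member has a barrier of 39.6 kcal/mol and the (trimethylsilyl)methyl member one of 38.5 kcal/mol, a gap of 1.1 kcal/mol with the (trimethylsilyl)methyl member as the lower.

The cyanomethyl member's barrier stands at 38.5 kcal/mol and the (trimethylsilyl)methyl member's at 38.2 kcal/mol at B3LYP-D3(BJ)/def2-SVP; with 0.3 kcal/mol between the two, the barriers are too close to call.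

The barriers move by -1.1 kcal/mol for the cyanomethyl member and by -0.3 kcal/mol for the (trimethylsilyl)methyl member between B3LYP/def2-SVP and B3LYP-D3(BJ)/def2-SVP; taken as the (trimethylsilyl)methyl member's barrier less the cyanomethyl member's, the gap is -1.1 kcal/mol at B3LYP/def2-SVP and -0.3 kcal/mol at B3LYP-D3(BJ)/def2-SVP, a move of 0.8 kcal/mol.

With 399 pairs of 336 reactions of this class counted, the median size of a barrier's move is 0.3 kcal/mol, that of a gap's move 0.2 kcal/mol; 0.8 kcal/mol or less holds for eight of ten gaps; of the 266 pairs whose gap is called at B3LYP/def2-SVP, the order is kept at B3LYP-D3(BJ)/def2-SVP by 254, turned round by none and too close to call for 12; this pair is one of those counted.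

For a further pair of this class, the estimate of the gap at B3LYP-D3(BJ)/def2-SVP is the gap at B3LYP/def2-SVP, to within 0.8 kcal/mol in eight cases of ten; a barrier by itself moves by 0.3 kcal/mol in the median, more than a gap (0.2 kcal/mol) but less than twice as far; none of these numbers says how accurate either level is.

This pair's gap moves by 0.8 kcal/mol, within the 0.8 kcal/mol that eight of ten keep; the pair's order, called at B3LYP/def2-SVP, comes too close to call at B3LYP-D3(BJ)/def2-SVP.

How often such an estimate holds was counted on some computed cases of the class; for further cases it may hold less often.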